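`[CH:2]#[N+:1][S-:4].C[C:3](C)=[CH:9]c1c(F)c(F)c(F)c(F)c1F>>C[C:3]1(C)[S:4][N:1]=[CH:2][C@@H:9]1c1c(F)c(F)c(F)c(F)c1F`

`[CH:2]#[N+:1][S-:4].C[C:3](C)=[CH:9]c1ccccc1Cl>>C[C:3]1(C)[S:4][N:1]=[CH:2][C@@H:9]1c1ccccc1Cl`

Each of the two reactions drawn here, read from left to right, is a 1,3-dipolar cycloaddition of a nitrile sulfide to an alkene.

The single change between the two structures is the aryl group on C9 of the alkene: a pentafluorophenyl group in the pentafluorophenyl member, a 2-chlorophenyl group in the 2-chlorophenyl member. The pentafluorophenyl group is a benzene ring with fluorine on all five free ring positions. The 2-chlorophenyl group has one chlorine, on a ring carbon next to the ring carbon bonded to C9, and hydrogen on the other four positions. The rest of the drawing is common to both reactions. The nitrile sulfide bears one hydrogen on C2, which is triple-bonded to N1, and N1 is bonded to S4; the formal charges are plus on N1 and minus on S4. In the alkene, C3 carries two methyl groups and is double-bonded to C9, which also bears one hydrogen. Two bonds form: C2-C9 joins the carbon end of the nitrile sulfide to the aryl-bearing alkene carbon, and S4-C3 joins its sulfur end to the carbon with the methyl groups. C9-C3 drops to a single bond, and C2-N1, drawn triple in the reactant, is drawn double in the product. No pair of bonded atoms comes apart. The varied group therefore sits directly on an atom that gains a bond. Each product is a neutral five-membered ring of three carbons, one nitrogen and one sulfur. Its ring runs from C3 through S4, N1, C2 and C9 back to C3, and C9 is drawn with a defined configuration.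

Both levels are asked on one set of geometries, optimised at B3LYP-D3(BJ)/def2-SVP; every barrier below is an electronic energy in the gas phase; the zero of both barriers is the separated molecules; which barrier is the lower is said only for gaps over 1.0 kcal/mol.

For the pentafluorophenyl member the barrier at B3LYP-D3(BJ)/def2-SVP is 6.0 kcal/mol, for the 2-chlorophenyl member it is 4.6 kcal/mol; the 2-chlorophenyl member's is the lower by 1.4 kcal/mol.

At B3LYP-D3(BJ)/def2-TZVP, the pentafluorophenyl member has a barrier of 9.3 kcal/mol and the 2-chlorophenyl member one of 7.5 kcal/mol, a gap of 1.8 kcal/mol with the 2-chlorophenyl member as the lower.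

From B3LYP-D3(BJ)/def2-SVP to B3LYP-D3(BJ)/def2-TZVP the pentafluorophenyl member's barrier moves by +3.3 kcal/mol and the 2-chlorophenyl member's by +2.9 kcal/mol; the 2-chlorophenyl member's barrier less the pentafluorophenyl member's makes a gap of -1.4 kcal/mol before the change and of -1.8 kcal/mol after, a move of 0.4 kcal/mol.

With 522 pairs of 364 reactions of this class counted, the same change of level moves a barrier by 2.7 kcal/mol in the median and a pair's gap by 0.4 kcal/mol, sizes without sign; eight of ten gaps move by 0.8 kcal/mol or less; among the 284 pairs with a called gap at B3LYP-D3(BJ)/def2-SVP the order is the same at B3LYP-D3(BJ)/def2-TZVP for 254, the other way round for none and too close to call for 30; the count holds this pair too.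

With a further pair of the class in view, the estimate of the gap at B3LYP-D3(BJ)/def2-TZVP is the gap at B3LYP-D3(BJ)/def2-SVP, to within 0.8 kcal/mol in eight cases of ten; a single barrier is another matter: its median move, 2.7 kcal/mol, is at least twice the gap's, 0.4 kcal/mol; these numbers leave aside how near either level comes to the truth.

With 0.4 kcal/mol, the move of this pair's gap lies within the 0.8 kcal/mol that eight of ten keep; the order of the two holds, with the 2-chlorophenyl member the lower at B3LYP-D3(BJ)/def2-SVP as at B3LYP-D3(BJ)/def2-TZVP.

How often such an estimate holds was counted on some computed cases of the class; for further cases it may hold less often.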